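`C=C[C:3](=O)[CH2:9][C:1](C#N)=[O:8]`

Which bonds between C3, C9, C1 and O8 have to be made and broken in `C=C[C:3](=O)[CH2:9][C:1](C#N)=[O:8]>>C=C[C:3](=O)[O:8][C:1](C#N)=[CH2:9]`? The steps classed with this one are steps that start from one molecule, taken from two public data sets and computed anew; they share one pattern of bonds with it: a carbon-oxygen bond forms, a carbon-carbon bond breaks, a carbon-carbon single bond becomes a double bond and a carbon-oxygen double bond becomes a single bond. In the steps of one class the same bonds change and the same ones share an atom; the members have at most 10 non-hydrogen atoms.

What does the reactant carry at these atoms? C3 is a ketone carbon with a vinyl group and a doubly bonded oxygen of its own. C1 is a carbonyl carbon: it holds O8 by a double bond and bears a cyano group. C9 is a methylene carbon with two hydrogens, and it joins C3 to C1 in an open chain.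

Which bonds change? C3-O8 forms, between the carbon of the one carbonyl group and the oxygen of the other. C3-C9 breaks. C1-C9 rises to a double bond, and C1-O8 drops to a single bond.

What shape do the reacting atoms take at the saddle point? C3, C9, C1 and O8 form a ring of four atoms there.

What is new in the product? C3 is now an ester carbon, bound to O8, which links it to C1. C9 is a terminal methylene, doubly bonded to C1, and C1 is an alkene carbon bearing O8.

In this class one molecule passes through the saddle point; its barriers here are measured from the minimum at the reactant end of the path, at B3LYP-D3(BJ)/def2-SVP, gas phase, on that level's own geometries and harmonic frequencies. To the electronic barrier is added the change in zero-point energy, the energy that a molecule's vibrations keep even at absolute zero. This step's barrier goes from 52.0 kcal/mol in electronic energy to 49.6 kcal/mol with zero-point energy: by -2.4 kcal/mol. In the 244 steps counted for this class the median correction is -2.4 kcal/mol, four in five from -3.3 kcal/mol to -1.3 kcal/mol; this step's correction lies inside that range. A margin of 1.1 kcal/mol around the electronic barrier less 2.4 kcal/mol took in at least four in five of these steps: keep it for a further step. Here: 52.0 kcal/mol less 2.4 kcal/mol leaves 49.6 kcal/mol, against 49.6 kcal/mol computed: 0.0 kcal/mol apart, inside the margin.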